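`COC(=O)C[C:6]1=[N:9][C@H:1](C)[CH2:3]1>>COC(=O)C[C:6](/[N:9]=[CH:1]/C)=[CH2:3]`

`C[C@@H:1]1[CH2:3][C:6](CC#N)=[N:9]1>>C/[CH:1]=[N:9]/[C:6](CC#N)=[CH2:3]`

Each of the two reactions drawn here, read from left to right, is a four-electron ring opening of a 1-azetine.

The two structures differ in one group, the substituent on C6: a (methoxycarbonyl)methyl group in the (methoxycarbonyl)methyl member and a cyanomethyl group in the cyanomethyl member. Each reactant is an azetine, a four-membered ring of three carbon atoms and one nitrogen atom that holds a carbon-nitrogen double bond. The ring runs through C6, N9, C1 and C3, with the double bond at C6-N9. C1 bears a methyl group and a hydrogen and is a stereocentre; C3 is a ring methylene. In both reactions C3-C1 breaks and no bond forms between atoms that were unbonded. C6-N9 drops to a single bond, C3-C6 rises to a double bond and N9-C1 rises to a double bond. The varied group thus stands directly on a reacting atom: C6 keeps its neighbours C3 and N9 while its bonds to both change order. The group is attached to C6 through its own methylene carbon, which in turn carries the ester carbon or the cyano carbon. Each product is an open chain: C3 is a terminal methylene on C6, the varied group remains on C6, and N9 links C6 to C1, now an imine carbon bearing the methyl group.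

The zero of both barriers is the reactant at its lowest located minimum; the level and the medium stay the same throughout: B3LYP-D3(BJ)/def2-SVP, in the gas phase; each structure is optimised at B3LYP-D3(BJ)/def2-SVP, and the harmonic frequencies are computed on it at the same level; which barrier is the lower is said only for gaps over 1.0 kcal/mol; 298.15 K and 1 atm, ideal gas, are the conditions of the free energies.

The (methoxycarbonyl)methyl member's barrier stands at 33.1 kcal/mol and the cyanomethyl member's at 32.1 kcal/mol in electronic energy; the gap, 1.0 kcal/mol, is too close to call.

In free energy the barrier is 31.5 kcal/mol for the (methoxycarbonyl)methyl member and 29.6 kcal/mol for the cyanomethyl member, a gap of 1.9 kcal/mol with the cyanomethyl member as the lower.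

From electronic energy to free energy the (methoxycarbonyl)methyl member's barrier moves by -1.6 kcal/mol and the cyanomethyl member's by -2.5 kcal/mol; taken as the cyanomethyl member's barrier less the (methoxycarbonyl)methyl member's, the gap is -1.0 kcal/mol in electronic energy and -1.9 kcal/mol in free energy, a move of 0.9 kcal/mol.

With 399 pairs of 336 reactions of this class counted, the sizes of the moves have these medians: 1.6 kcal/mol for a barrier, 0.3 kcal/mol for a gap; for eight of ten gaps the move is 0.7 kcal/mol or less; 266 of the pairs have a gap that is called in electronic energy: in free energy the order is kept in 251 of these, turned round in none and too close to call in 15; the count holds this pair too.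

For a further pair of this class, take the gap in electronic energy as the estimate of the gap in free energy, usually to within 0.7 kcal/mol; against a gap's 0.3 kcal/mol, a barrier's own median move is 1.6 kcal/mol: twice as much or more; the 0.7 kcal/mol comes from the spread of the gaps' moves and holds nothing of the error of the harmonic treatment.

This pair's gap moves by 0.9 kcal/mol, beyond the 0.7 kcal/mol that eight of ten keep; too close to call in electronic energy, the pair's order is called in free energy: the cyanomethyl member has the lower barrier.

How often such an estimate holds was counted on some computed cases of the class; for further cases it may hold less often.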